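A student asks: what happens to the barrier of this ring closure when the methyl group on the aryl ring is replaced by a formyl group?

Start with what the drawing shows, and take the methyl member, `Cc1cccc([C:7]#[N+:5][S-:2])c1.CO[CH:9]=[CH2:6]>>CO[C@@H:9]1[S:2][N:5]=[C:7](c2cccc(C)c2)[CH2:6]1`. In the first reactant, `Cc1cccc([C:7]#[N+:5][S-:2])c1`, C7 carries the aryl ring, N5 sits between C7 and S2, and S2 is the end atom of the chain. In the partner, `[CH2:6]=[CH:9]OC`, C9 bears the methoxy group and C6 is the methylene end. Reading the bonds off the drawing: C7-C6 forms, S2-C9 forms, C7-N5 drops from a triple to a double bond, and C6-C9 drops to a single bond. The product, `CO[C@H]1CC(c2cccc(C)c2)=NS1`, has a five-membered ring.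

Now make the one change. The formyl member starts from `O=Cc1cccc([C:7]#[N+:5][S-:2])c1` and the same partner. Its formyl group stands where the methyl group stood, at the meta position of the ring. That place is neither on C7 nor on the ring carbon joined to C7, so the group sits further off, on an atom that gains no bond.

What might one look for before any calculation? The forecaster reasoned that the enol ether would feed electrons into the empty orbital of the nitrile sulfide. It reasoned that a formyl group should pull on the ring and lower that empty orbital, while a methyl group should push the opposite way. The forecaster expected the formyl member to have the lower barrier. The forecaster judged that a meta group would act mainly by induction, and it thought that this would limit the gap. It guessed a figure for that gap as well.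

Unless something else is named, an energy here is an electronic energy at ωB97M-V/def2-TZVP on geometries from B3LYP-D3(BJ)/def2-SVP in the gas phase, and a barrier is counted from the separated molecules. The blind forecast that the formyl member would have the lower barrier holds: the barrier in electronic energy above the separated molecules at ωB97M-V/def2-TZVP//B3LYP-D3(BJ)/def2-SVP in the gas phase for the methyl member, 9.4 kcal/mol, is higher than that for the formyl member, 8.3 kcal/mol. Put as a difference, the barrier in electronic energy above the separated molecules at ωB97M-V/def2-TZVP//B3LYP-D3(BJ)/def2-SVP in the gas phase of the methyl member lies 1.1 kcal/mol above that of the formyl member. On the size of that difference, the blind forecast of 1.5 kcal/mol for the gap by which the formyl member would lie below the other, both barriers taken in electronic energy above the separated molecules at ωB97M-V/def2-TZVP//B3LYP-D3(BJ)/def2-SVP in the gas phase, came out 0.4 kcal/mol too large, which counts as a hit.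

Next come the two transition states. The bond orders are of Wiberg's kind, in the IAO basis, at B3LYP-D3(BJ)/def2-SVP. The aryl ring hangs on C7. The next bond to ask about is C7-C6, and then S2-C9. The two members are about the same in the mean share of their change in bond order that the two forming bonds have made, the share of its change in bond order that C7-C6 has made, the share of its change in bond order that S2-C9 has made and the synchronicity, all at the transition state. As for the place of the saddle point on the path, the transition state is early in both members.

Then look at where the step ends, at the closed ring of each member. There, the reaction energy in electronic energy between the separate, relaxed molecules of the two sides at ωB97M-V/def2-TZVP//B3LYP-D3(BJ)/def2-SVP in the gas phase for the formyl member, -52.3 kcal/mol, is lower than that for the methyl member, -50.0 kcal/mol.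

For a second pair of barriers, the barrier in electronic energy above the separated molecules at B3LYP-D3(BJ)/def2-SVP in the gas phase for the formyl member, 2.9 kcal/mol, is lower than that for the methyl member, 4.0 kcal/mol.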